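The question is what this step does to the bonds at its reacting atoms, and whether it goes with its class. The step as drawn is `CC(C)(C)C[C@@:7]1([Cl:3])[N:4]=[N:2]1>>CC(C)(C)C[C:7][Cl:3].[N:4]#[N:2]`. At C7 sit a chlorine atom, Cl3, and a methylene group that carries a tert-butyl group. As drawn, from left to right, this step is a loss of dinitrogen from a diazirine to a carbene. The reactant `CC(C)(C)C[C:7]1([Cl:3])[N:4]=[N:2]1` has a three-membered ring of C7, N2 and N4, with a double bond between the two nitrogen atoms. C7 has four partners in the reactant: Cl3, the methylene carbon, N2 and N4. The product side holds two molecules. One is the carbene `CC(C)(C)C[C:7][Cl:3]`, in which C7 has two partners, Cl3 and the methylene carbon. The other is dinitrogen, `[N:4]#[N:2]`, with a triple bond between N4 and N2. The bonds C7-N4 and C7-N2 break, and the ring is gone. Each reaction energy is taken between the separate, relaxed molecules of the two sides; the geometries come from B3LYP-D3(BJ)/def2-SVP and stay the same at both levels; the comparison is of electronic energies in the gas phase. At B3LYP/def2-SVP this step's reaction energy is 9.3 kcal/mol; at B3LYP-D3(BJ)/def2-SVP it is 13.7 kcal/mol; that is a shift of +4.4 kcal/mol. Among the 107 steps counted for this class, the shift has a median of +3.3 kcal/mol, eight of ten from +2.5 kcal/mol to +4.5 kcal/mol; this step is among those counted and lies inside that span. On a further step of the class, the estimate of the reaction energy at B3LYP-D3(BJ)/def2-SVP is the value at B3LYP/def2-SVP plus 3.3 kcal/mol, allowing 1.2 kcal/mol (how far that span reaches from its median); such a margin covers the move from one level to the other and says nothing of the error left at the second. Applied to this step, the rule turns 9.3 kcal/mol into 12.6 kcal/mol (plus 3.3 kcal/mol); the calculation at B3LYP-D3(BJ)/def2-SVP has 13.7 kcal/mol, 1.1 kcal/mol away, inside the margin. B3LYP-D3(BJ)/def2-SVP puts this step's reaction energy too high: on the same geometries ωB97M-V/def2-TZVP gives +6.7 kcal/mol.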